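`CN(C)C(=O)[N-:9]/[N+:1](C)=[N:6]/C.FC(F)(F)[C:7]#[CH:4]`

The question is what happens to the barrier and to the transition state of a ring closure when the group on C7 of the alkyne is trifluoromethyl in one reaction and methyl in the other.

Both reactions share the partner `C/[N:6]=[N+:1](\C)[N-:9]C(=O)N(C)C`, a chain of three nitrogens: N9 carries the negative charge and the carbonyl group, N1 carries the positive charge and a methyl group, and N6, doubly bonded to N1, carries another methyl group. Both also share a terminal triple bond, C7-C4, with a hydrogen on C4. In both, N6-C7 and N9-C4 form, and the product is a five-membered ring of N9, N1, N6, C7 and C4, in which N6-N1 has dropped to a single bond and C7-C4 is a double bond.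

Only the group on C7 differs: `[CH:4]#[C:7]C(F)(F)F` is one alkyne, `[CH:4]#[C:7]C` the other. The change sits directly on C7, an atom that gains a bond in N6-C7, and C4, the other carbon that gains one, is its neighbour. How high is the barrier in each member? Is N6-C7 longer or shorter at the transition state, and what of N9-C4?

For the energies that follow, barriers are counted from the separated molecules; unless something else is named they are given in electronic energy, in the gas phase, at ωB97M-V/def2-TZVP//B3LYP-D3(BJ)/def2-SVP. The calculation finds that going from the trifluoromethyl member to the methyl member raises the barrier in electronic energy above the separated molecules at ωB97M-V/def2-TZVP//B3LYP-D3(BJ)/def2-SVP in the gas phase by 7.8 kcal/mol, from 9.3 kcal/mol to 17.1 kcal/mol. Beside these numbers stands a second pair of barriers: the barrier in electronic energy above the separated molecules at B3LYP-D3(BJ)/def2-SVP in the gas phase for the trifluoromethyl member, 3.4 kcal/mol, is lower than that for the methyl member, 11.6 kcal/mol.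

Now each transition state, beginning with the bond at the changed carbon. N6-C7 at the transition state of the methyl member, 2.17 Å, is shorter than that bond at the transition state of the trifluoromethyl member, 2.24 Å. The bond at C4, the carbon that carries the hydrogen, comes next: N9-C4 at the transition state of the trifluoromethyl member, 2.04 Å, is shorter than that bond at the transition state of the methyl member, 2.08 Å. Set side by side inside each member, N6-C7 at the transition state of the trifluoromethyl member, 2.24 Å, is longer than N9-C4, 2.04 Å, and N6-C7 at the transition state of the methyl member, 2.17 Å, is longer than N9-C4, 2.08 Å.

The bond orders are of Wiberg's kind, in the IAO basis, at B3LYP-D3(BJ)/def2-SVP. How far has each new bond come at its transition state? On that count, the two members are about the same in the share of its change in bond order that N6-C7 has made and the share of its change in bond order that N9-C4 has made, all at the transition state. Of the pair of new bonds, N9-C4 and N6-C7 are about equally far along at the transition state of the methyl member. In the computed path, the transition state is early in both members.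

And the end of the step? The two products compare like this in the calculation: the reaction energy in electronic energy between the separate, relaxed molecules of the two sides at ωB97M-V/def2-TZVP//B3LYP-D3(BJ)/def2-SVP in the gas phase for the trifluoromethyl member, -64.4 kcal/mol, is lower than that for the methyl member, -58.6 kcal/mol.

What goes with the barrier in this pair, among the distances at the transition state?

In this pair the lower barrier in electronic energy above the separated molecules at ωB97M-V/def2-TZVP//B3LYP-D3(BJ)/def2-SVP in the gas phase goes with the longer N6-C7 distance at the transition state.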